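`C/[CH:1]=[CH:3]/[CH2:8][B-:9](F)(F)[N+:7](CC#N)=[CH2:5]`

What stays the same in both reactions? You have a boron, B9, that carries two fluorines and a four-carbon chain with a double bond. B9 is also bonded to N7, and N7 has a double bond to the methylene end C5. Here is one of the two reactions as drawn: `C/[CH:1]=[CH:3]/[CH2:8][B-:9](F)(F)[N+:7](CC#N)=[CH2:5]>>C[C@H:1]([CH2:5][N:7](CC#N)[B:9](F)F)[CH:3]=[CH2:8]`. The partner reactant is `CC(C)[N+:7](=[CH2:5])[B-:9](F)(F)[CH2:8]/[CH:3]=[CH:1]/C`.

Follow the atoms in either one. C1-C5 forms, C8-B9 breaks, C3-C8 rises to a double bond, and C1-C3 and N7-C5 each drop to a single bond. Count C1, C3, C8, B9, N7 and C5, and you see that the reacting atoms make a ring of six.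

What differs? Only the group on N7: cyanomethyl in one member, isopropyl in the other. N7 is an end of neither C1-C5 nor C8-B9. It stands next to C5 and next to B9, the atoms that gain and lose a bond. So you have two questions. What does this group do to the barrier, and what does it do at the transition state?

Now the energies: what follows is electronic energy at ωB97M-V/def2-TZVP on geometries from B3LYP-D3(BJ)/def2-SVP in the gas phase, with each barrier counted from the reactant at its lowest located minimum, wherever nothing else is named. In the calculation, going from the isopropyl member to the cyanomethyl member lowers the barrier in electronic energy above the reactant at its lowest located minimum at ωB97M-V/def2-TZVP//B3LYP-D3(BJ)/def2-SVP in the gas phase by 4.4 kcal/mol, from 10.6 kcal/mol to 6.2 kcal/mol. Both members also have a barrier with the method used for the geometries. The barrier in electronic energy above the reactant at its lowest located minimum at B3LYP-D3(BJ)/def2-SVP in the gas phase for the isopropyl member, 7.5 kcal/mol, is higher than that for the cyanomethyl member, 3.0 kcal/mol.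

Turn to the transition state, and keep one convention in mind: by bond order is meant the Wiberg bond order in the IAO basis, at B3LYP-D3(BJ)/def2-SVP. Where does it stand on the path? The transition state is early in both members.

Start at C5, the neighbour of N7. How far has C1-C5 come? The share of its change in bond order that C1-C5 has made at the transition state of the isopropyl member, 44%, is larger than that at the transition state of the cyanomethyl member, 34%. Then go to B9, the other neighbour of N7. How far has C8-B9 come? The share of its change in bond order that C8-B9 has made at the transition state of the isopropyl member, 33%, is larger than that at the transition state of the cyanomethyl member, 21%. And the two bonds as a pair? The mean share of their change in bond order that the two forming and breaking bonds have made at the transition state of the isopropyl member, 39%, is larger than that at the transition state of the cyanomethyl member, 28%. How evenly do they change? The calculation has the synchronicity at the transition state of the isopropyl member, 0.86, is larger than that at the transition state of the cyanomethyl member, 0.77.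

Where does the step end? The cyanomethyl member gives `C=C[C@H](C)CN(CC#N)B(F)F`, and the isopropyl member gives `C=C[C@@H](C)CN(B(F)F)C(C)C`. On the computed energies, the reaction energy in electronic energy between the reactant and the product, each at its lowest located minimum at ωB97M-V/def2-TZVP//B3LYP-D3(BJ)/def2-SVP in the gas phase for the isopropyl member, -22.6 kcal/mol, is higher than that for the cyanomethyl member, -27.3 kcal/mol.

Does the share of its change that C8-B9 has made go with the barrier in this pair?

In this pair the lower barrier in electronic energy above the reactant at its lowest located minimum at ωB97M-V/def2-TZVP//B3LYP-D3(BJ)/def2-SVP in the gas phase goes with the smaller share of its change in bond order that C8-B9 has made at the transition state.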